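The path starts at its reactant end, where no bond has begun to change: `C[n:3]1[n:7][n:1][c:4](-c2ccccc2-c2ccccc2)[n:6]1>>C[N-:3][N+:6]#[C:4]c1ccccc1-c1ccccc1.[N:7]#[N:1]`. As drawn, from left to right, this step is a loss of dinitrogen from a 2,5-disubstituted tetrazole to a nitrile imine.

The starting molecule, `C[n:3]1[n:7][n:1][c:4](-c2ccccc2-c2ccccc2)[n:6]1`, has at its core a five-membered ring of four nitrogen atoms and one carbon atom. Going round this ring from the atom that bears the methyl group, the sequence is N3, N7, N1, C4, N6, and N6 closes back onto N3. N3 thus has three neighbours: the methyl carbon, N7 and N6. C4 is the one carbon of the ring; it lies between N1 and N6 and bears the aryl group. That aryl group is a benzene ring joined to C4 through one of its carbons, and the adjacent carbon of that benzene ring carries a second phenyl ring.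

Two bonds of the five-membered ring break: C4-N1 and N3-N7. Seen from these two bonds, C4 is an end of C4-N1 and bears the aryl group, and N3 is an end of N3-N7 and bears the methyl group. N1 and N7, the other two ends, are bonded to each other and carry no substituent. With both bonds broken, N7 and N1 leave as dinitrogen, `N#N`, the link between them drawn as a triple bond. What remains is the open chain `C[N-:3][N+:6]#[C:4]c1ccccc1-c1ccccc1`. The methyl group stays on N3 and the aryl group stays on C4 from one end of the path to the other, and N6 remains the neighbour of both N3 and C4. As drawn, N3 carries a formal negative charge, N6 carries a formal positive charge, and C4-N6 is a triple bond.

Four bonds therefore make up the change: C4-N1 and N3-N7 break, while C4-N6 and N7-N1 end as triple bonds in the drawn products. The two drawn ends give the connectivity and the list of bonds that change; how far each has come at the saddle point is a matter for the calculation.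

How far a bond has come means the share that it has made of its change in Wiberg bond order between the path's two ends; energies are electronic, at B3LYP-D3(BJ)/def2-SVP, in the gas phase, counted from the minimum at the reactant end of the path. 41.6 kcal/mol is the barrier, +20.2 kcal/mol the reaction energy. The saddle point in numbers: C4-N1 1.80 Å (bond order 0.53) and N3-N7 2.13 Å (bond order 0.35). 67%: so far, on the mean, the two breaking bonds have come at the saddle point; over 74 steps of the class, computed alike, the median is 68%, and the middle eight tenths run from 67% to 71%: this step lies at the lower edge of that span, within a point of its end. Cut in two at their median reaction energy, +20.4 kcal/mol, these steps stand so: the less uphill half has its saddle points at a median of 68%, the other half at 69%: within a point of each other: in this class the two halves do not part; this step is of the less uphill half. The 87 classes computed alike, cut in three by their median reaction energies: in the most downhill third (-107.9 kcal/mol to -31.5 kcal/mol) the classes' saddle points lie at a median of 27%, in the middle third at 39%, in the third at the uphill end (-9.5 kcal/mol to +39.7 kcal/mol) at 51%; this step's class, at +20.4 kcal/mol, is of the last third; for related steps textbooks know this direction, the more downhill the earlier the saddle point, as the Hammond postulate. Within 3 points of the median of this step's class: there lie eight of ten or more of its steps, and so much a next step of the class has to allow for.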